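Two bonds have to be made in `CO[c:3]1[cH:6][cH:8]o[cH:4]1.c1ccc([N:5]=[O:2])cc1>>CO[C:3]1=[CH:6][C@H:8]2O[C@@H:4]1[N:5](c1ccccc1)[O:2]2`, C4-N5 and C8-O2. No bond breaks outright, but look at what has to shift around them. Which atoms of the five-membered ring take up the new bonds? C4 and C8, the two carbons next to the ring oxygen. And which atoms of `[O:2]=[N:5]c1ccccc1`? N5, which carries the phenyl group, and O2. You can follow the rest from the drawing. C3-C6 rises to a double bond. C4-C3 drops to a single bond, and C6-C8 does the same. N5-O2 drops to a single bond too. Where does the methoxy group stay? On C3. What you end up with is `CO[C:3]1=[CH:6][C@H:8]2O[C@@H:4]1[N:5](c1ccccc1)[O:2]2`, in which the ring oxygen bridges C4 and C8.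

As drawn, from left to right, this step is a hetero-Diels-Alder reaction of a diene with a heterodienophile.

Between the two sides lies a saddle point, where the reacting atoms form a ring of six atoms and the shape is endo. That saddle point and the minima on both sides were optimised at B3LYP-D3(BJ)/def2-SVP, and every other level you meet today is a single point on those structures. Now ask yourself what is open. How high is the barrier? What does a change of level do to that number? And what is the energy of the whole reaction?

The level is B3LYP-D3(BJ)/def2-SVP in the gas phase, the energies are given in electronic energy and a barrier is counted from the separated molecules, unless something else is named.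

Let us take the shifts before the barriers. With B3LYP-D3(BJ)/def2-SVP as the reference, ωB97M-V/def2-TZVP//B3LYP-D3(BJ)/def2-SVP gives a barrier, counted from the separated molecules, that is 5.6 kcal/mol higher, in electronic energy in the gas phase. Now the other single-point level: with B3LYP-D3(BJ)/def2-SVP as the reference, ωB97X-D/def2-TZVP//B3LYP-D3(BJ)/def2-SVP gives a barrier, counted from the separated molecules, that is 7.4 kcal/mol higher, in electronic energy in the gas phase.

What are the barriers themselves? Keeping the structures of the saddle point and of the minima on both sides as B3LYP-D3(BJ)/def2-SVP gave them, the barrier in electronic energy above the separated molecules in the gas phase is 6.2 kcal/mol at B3LYP-D3(BJ)/def2-SVP, 11.8 kcal/mol at ωB97M-V/def2-TZVP and 13.6 kcal/mol at ωB97X-D/def2-TZVP.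

Now turn to the two ends of the path, taking the levels in the same order. For the level of the geometry, the calculation arrives at a -8.6 kcal/mol reaction energy between the separate, relaxed molecules of the two sides, in electronic energy at B3LYP-D3(BJ)/def2-SVP in the gas phase. On the same structures you then get a -12.0 kcal/mol reaction energy between the separate, relaxed molecules of the two sides, in electronic energy at ωB97M-V/def2-TZVP//B3LYP-D3(BJ)/def2-SVP in the gas phase. The remaining entry is a -8.1 kcal/mol reaction energy between the separate, relaxed molecules of the two sides, in electronic energy at ωB97X-D/def2-TZVP//B3LYP-D3(BJ)/def2-SVP in the gas phase.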